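`N#Cc1ccc([C:2]([C:5]2=[C:9]([CH3:4])CCC2)=[O:6])cc1>>N#Cc1ccc(/[C:2](=[C:5]2\CCC[C:9]2=[CH2:4])[OH:6])cc1`

`Fc1cccc([C:2]([C:5]2=[C:9]([CH3:4])CCC2)=[O:6])c1>>Fc1cccc(/[C:2](=[C:5]2\CCC[C:9]2=[CH2:4])[OH:6])c1`

The two reactions drawn here belong to one class: read from left to right, each is a [1,5] sigmatropic shift of hydrogen from a methyl group, cis to the carbonyl group, to the oxygen of an enone or enal, giving a dienol.

The single change between the two structures is the aryl group on C2: a 4-cyanophenyl group in the 4-cyanophenyl member and a 3-fluorophenyl group in the 3-fluorophenyl member. The cyano group stands para to the ring carbon attached to C2, and the fluorine atom stands meta to that carbon. Each reactant is an aryl ketone built on a cyclopentene ring. In both members the ring double bond joins C5 and C9. C5 carries the carbonyl carbon C2, whose oxygen is O6, and C9 carries the methyl carbon C4, which holds H4. In both members the bond H4-O6 forms and the bond H4-C4 breaks, and H4 passes from the methyl carbon to the carbonyl oxygen. In the same step C4-C9 rises to a double bond, C9-C5 drops to a single bond, C5-C2 rises to a double bond, and C2-O6 drops to a single bond. The varied aryl group therefore sits directly on C2, an atom of the reacting chain that forms and breaks no bond as drawn but changes two bond orders. The cyano group and the fluorine atom stand on the aryl ring, away from the reacting atoms. Each product is a dienol: the five-membered ring now carries a methylene group at C9 and, at C5, a double bond to C2, which bears the hydroxyl group and the aryl group.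

At 1.0 kcal/mol or less a gap counts as too close to call; the numbers compared are electronic energies at B3LYP-D3(BJ)/def2-SVP; each structure is the one optimised in the gas phase, with the solvent model added by a single-point calculation; the two barriers have the same kind of zero: the reactant at its lowest located minimum.

In the gas phase the barrier is 26.8 kcal/mol for the 4-cyanophenyl member and 28.1 kcal/mol for the 3-fluorophenyl member; the gap is 1.3 kcal/mol, and the lower barrier is the 4-cyanophenyl member's.

For the 4-cyanophenyl member the barrier in a conductor-like polarizable continuum model of toluene is 27.4 kcal/mol, for the 3-fluorophenyl member it is 28.8 kcal/mol; the 4-cyanophenyl member's is the lower by 1.4 kcal/mol.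

From the gas phase to the conductor-like model of toluene the 4-cyanophenyl member's barrier moves by +0.6 kcal/mol and the 3-fluorophenyl member's by +0.7 kcal/mol: the gap (the 3-fluorophenyl member's barrier less the 4-cyanophenyl member's) goes from +1.3 kcal/mol to +1.4 kcal/mol and so moves by 0.1 kcal/mol.

Over 148 counted pairs, made of 120 reactions of this class, a gap moves by 0.1 kcal/mol in the median where a barrier moves by 0.6 kcal/mol (sizes alone), and by 0.2 kcal/mol or less in eight pairs of ten; taken over the 54 pairs whose gap is called in the gas phase: the same order in the conductor-like model of toluene in 48, the other order in none, too close to call in 6; this pair is one of those counted.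

When a further pair of the class is taken up, the gap in the conductor-like model of toluene is usually found within 0.2 kcal/mol of the gap in the gas phase; the barriers themselves move at least twice as far: 0.6 kcal/mol in the median against 0.1 kcal/mol; these numbers leave aside how near the continuum model comes to the truth.

This pair's own move of the gap, 0.1 kcal/mol, lies within the 0.2 kcal/mol that covers eight cases of ten; and the order stands: the lower barrier is the 4-cyanophenyl member's in the gas phase and in the conductor-like model of toluene.

How often such an estimate holds was counted on some computed cases of the class; for further cases it may hold less often.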